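Student: When the ylide `[CH2:6]=[NH+:4][CH-:7]C` meets acetic acid `[CH3:1][C:8](=O)O` and gives `CCNC(C)C(=O)O`, what happens to the bonds on the way, and in what order?

Start with the ring of atoms in which the bonds change. It has five members: C7, N4 and C6 from the ylide, C8 and C1 from the acid. With labels, the ylide is `C[CH-:7][NH+:4]=[CH2:6]` and the acid is `O=[C:8](O)[CH3:1]`. In the ylide, C7 carries the formal negative charge and a methyl group, N4 carries the formal positive charge, and C6 is the methylene end. In the acid, C8 is the carboxyl carbon and C1 is the methyl carbon bonded to it.

Now compare this with the product, `C[CH:7]([C:8](=O)O)[NH:4][CH2:6][CH3:1]`. There the carboxyl carbon sits on C7, and the methyl carbon sits on C6, making an ethyl group on nitrogen. So C7-C8 forms, C6-C1 forms, and C1-C8 breaks. In effect the three-atom unit of the ylide is inserted between the methyl group and the carboxyl group of the acid.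

That leaves three things to ask. Where do the atoms stand at the beginning of the stretch in which the bonds change? Where on that stretch does the transition state lie, and how high is it? And do the two new bonds form side by side, or one after the other?

Two conventions are needed for what comes next. For the bonds, by bond order is meant the Wiberg bond order in the IAO basis. For the energies, energies are given in electronic energy at B3LYP-D3(BJ)/def2-SVP in the gas phase, unless something else is named, and a barrier is counted from the complex of the two partners.

Look at the reactant end, and there at the two distances across the ring and at the bond inside the acid. The calculation gives that at 1% of the stretch of the path in which the bonds change the electronic energy at B3LYP-D3(BJ)/def2-SVP in the gas phase is 10.6 kcal/mol above the complex of the two partners, with C7-C8 at 2.31 Å (bond order 0.14), C6-C1 at 3.28 Å (0.01), C1-C8 at 1.51 Å (0.99).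

The next place to look is the top of the profile. Watch the same three bonds, and in particular what has become of the link between the methyl carbon and the carboxyl carbon. According to the calculation, at 67% of that stretch the energy is 43.7 kcal/mol, with C7-C8 at 1.60 Å (bond order 0.82), C6-C1 at 2.50 Å (0.27), C1-C8 at 1.98 Å (0.53).

This point is the saddle point itself: the transition state lies at 67% of the stretch of the path in which the bonds change.

How high is the climb? For the path itself the calculation gives a barrier of 43.7 kcal/mol in electronic energy above the complex of the two partners at B3LYP-D3(BJ)/def2-SVP in the gas phase. A single-point energy on the same geometries gives a barrier of 41.5 kcal/mol in electronic energy above the complex of the two partners at ωB97M-V/def2-TZVP//B3LYP-D3(BJ)/def2-SVP in the gas phase.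

Your question about the order remains. For the two new bonds, the calculation finds that along the path C6-C1 lags behind C7-C8. For the bond inside the acid against the new bond at the carboxyl carbon, along the path C1-C8 lags behind C7-C8.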